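Start with what you can read off the drawing, the groups on and next to the reacting atoms: `CCC/[N:2]=[CH:5]/[C:7](C(=O)OC)=[N+:1]=[N-:3]>>CCC[n:2]1[cH:5][c:7](C(=O)OC)[n:1][n:3]1`. As drawn, from left to right, this step is a ring closure of an alpha-diazoimine to a 1,2,3-triazole. What does the left side hold? It is one open-chain molecule, with no ring anywhere in it. N2 is the imine nitrogen and carries a propyl group; C5, its partner in the double bond, carries one hydrogen. C7 carries a methyl ester group and the diazo group, whose inner nitrogen N1 bears the formal positive charge and whose outer nitrogen N3 bears the formal negative charge. And the right side? It is one molecule with a five-membered ring, and neither formal charge is left on it. Which bond is new? N2-N3 forms, and this one bond closes the ring, joining the imine nitrogen to the outer end of the diazo group. Which bond is gone? None: the drawing shows no pair of atoms that loses its link. What changes beyond that is how the bonds are written. With the ring written in localised bonds, N2-C5 and C7-N1 each drop to a single bond, and C5-C7 rises to a double bond. The geometries, the harmonic frequencies and the energies all come from one level, B3LYP-D3(BJ)/def2-SVP in the gas phase; a reaction energy here is the product side's energy less the reactant side's, taken between the reactant and the product, each at its lowest located minimum; throughout this class one molecule becomes another; free energies are for ideal gases at 298.15 K, each species at 1 atm. A correction of +3.1 kcal/mol leads from this step's reaction energy of -18.2 kcal/mol in electronic energy to -15.1 kcal/mol in free energy. The entropy term alone comes to +1.8 kcal/mol: as many molecules leave as entered, and what changes is mostly vibration; beside the entropy term stands +1.3 kcal/mol of zero-point energy and thermal enthalpy. Taking every class together, over 14,077 computed steps in which one molecule becomes another, none larger than 26 non-hydrogen atoms, 0.0 kcal/mol is the median correction, and from -1.7 kcal/mol to +2.8 kcal/mol lie four in five; where no class is known, nothing is added to the electronic reaction energy; keep a margin of 2.8 kcal/mol. Counting this class alone, 92 steps give a median correction of +3.1 kcal/mol, four in five between +2.3 kcal/mol and +3.7 kcal/mol; this step lies inside that range. The class's rule gives a further step's reaction energy in free energy as its electronic reaction energy plus 3.1 kcal/mol, give or take 0.8 kcal/mol, that range's farthest reach from its median; the two margins come from how far the corrections scatter; the error of the level itself is in neither. Worked on this step, the rule by the count of molecules keeps -18.2 kcal/mol; computed: -15.1 kcal/mol; 3.1 kcal/mol apart, outside the count's margin of 2.8 kcal/mol. With the class's median, -18.2 kcal/mol plus 3.1 kcal/mol, the estimate for this step, -15.1 kcal/mol, meets the computed value to the tenth; of the two the class's rule lands nearer.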